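Let us put the methyl case on the board: `C[C:6]#[N+:1][CH2-:3].COc1ccccc1[C:4]#[C:9]C>>COc1ccccc1[C:4]1=[C:9](C)[CH2:3][N:1]=[C:6]1C`. The alkyne `C[C:9]#[C:4]c1ccccc1OC` carries the ortho-methoxyphenyl ring on C4 and a methyl group on C9. The dipole `[CH2-:3][N+:1]#[C:6]C` has a methylene end at C3, the nitrogen N1 in the middle and a methyl group on C6. The partner for comparison is `[CH:6]#[N+:1][CH2-:3]`, with a hydrogen in that position on C6. The alkyne is the same in both reactions. Two new bonds have to form, C6-C4 and C3-C9. The product is drawn with a five-membered ring. So the group we vary sits directly on C6, an atom that gains a bond, and the other end of that new bond is C4, the atom with the aryl ring.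

What would one predict from this alone? The forecaster reasoned that a methyl group on C6 would lift the dipole's highest occupied orbital, and that this would gain little with an alkyne it judged to be mismatched. It expected the same methyl group to run into the aryl ring and its methoxy group as C6 meets C4. It also expected that methyl group to stabilize the free dipole slightly. The forecaster concluded that these two penalties would outweigh the orbital benefit and that the hydrogen member would have the lower barrier by a definite gap.

Barriers are counted from the separated molecules; unless something else is named they are given in electronic energy, in the gas phase, at ωB97M-V/def2-TZVP//B3LYP-D3(BJ)/def2-SVP. The blind forecast that the hydrogen member would have the lower barrier does not hold: the barrier in electronic energy above the separated molecules at ωB97M-V/def2-TZVP//B3LYP-D3(BJ)/def2-SVP in the gas phase for the hydrogen member, 11.6 kcal/mol, is higher than that for the methyl member, 8.7 kcal/mol. On the size of the gap, the blind forecast of 2.0 kcal/mol for the gap by which the hydrogen member would lie below the other, both barriers taken in electronic energy above the separated molecules at ωB97M-V/def2-TZVP//B3LYP-D3(BJ)/def2-SVP in the gas phase, came out 4.9 kcal/mol too large. Going from hydrogen to methyl on C6, the barrier in electronic energy above the separated molecules at ωB97M-V/def2-TZVP//B3LYP-D3(BJ)/def2-SVP in the gas phase of the methyl member lies 2.9 kcal/mol below that of the hydrogen member.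

Now we look at the two transition states. One convention for the board: by bond order is meant the Wiberg bond order in the IAO basis, at B3LYP-D3(BJ)/def2-SVP. What does C6-C4, the bond at the changed atom, look like across the pair? The two members are about the same in the C6-C4 distance, the mean share of their change in bond order that the two forming bonds have made and the synchronicity, all at the transition state. Then we turn to C3-C9, the new bond at the methylene end. C3-C9 at the transition state of the hydrogen member, 2.43 Å, is shorter than that bond at the transition state of the methyl member, 2.47 Å. Within the methyl member, C6-C4 at the transition state of the methyl member, 2.48 Å, and C3-C9, 2.47 Å, are about the same. Within the hydrogen member, C3-C9 at the transition state of the hydrogen member, 2.43 Å, is shorter than C6-C4, 2.47 Å. Where on the path do these saddle points stand? The transition state is early in both members. And where does the step end? The reaction energy in electronic energy between the separate, relaxed molecules of the two sides at ωB97M-V/def2-TZVP//B3LYP-D3(BJ)/def2-SVP in the gas phase for the methyl member, -96.1 kcal/mol, is lower than that for the hydrogen member, -94.0 kcal/mol. Back on the barriers, the barrier in electronic energy above the separated molecules at B3LYP-D3(BJ)/def2-SVP in the gas phase for the methyl member, 5.9 kcal/mol, is lower than that for the hydrogen member, 9.2 kcal/mol.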